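What barrier does the calculation give for the step `Cl[B:9](Cl)[CH2:6]/[CH:2]=[CH:1]/Oc1ccccc1>>Cl[B:9](Cl)[C@@H:1](Oc1ccccc1)[CH:2]=[CH2:6]`, and how does that number differ from one level of theory to the next?

The bond B9-C1 has to be made and the bond B9-C6 has to be broken. In the reactant, B9 carries two chlorine atoms and is bonded to the methylene carbon C6. C6 is joined to C2, and C2 is double-bonded to C1, which bears the phenoxy group. In the product, B9 is bonded to C1, which still carries the phenoxy group and is a stereocentre as drawn, while C6 has become the methylene end of a vinyl group. In the same step, C6-C2 rises to a double bond and C2-C1 drops to a single bond. Reactant and product are isomers. As drawn, from left to right, this step is a 1,3-borotropic shift of an allylboron compound.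

Two questions stay open: how high is the saddle point between these two structures, and what reaction energy comes with the step? The saddle point and the minima on both sides were optimised at B3LYP-D3(BJ)/def2-SVP, and every other level below is a single point on those geometries. Unless something else is named, barriers are counted from the reactant at its lowest located minimum and given in electronic energy, in the gas phase, at B3LYP-D3(BJ)/def2-SVP. For the shift of boron from C6 to C1, the calculation gives a barrier of 27.1 kcal/mol at B3LYP-D3(BJ)/def2-SVP in the gas phase, in electronic energy, above the reactant at its lowest located minimum. The step carries a reaction energy of 5.8 kcal/mol at B3LYP-D3(BJ)/def2-SVP in the gas phase, in electronic energy, between the reactant and the product, each at its lowest located minimum.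

What does the barrier come to with the dispersion term taken away and the basis set kept? That case gives a barrier of 29.4 kcal/mol at B3LYP/def2-SVP//B3LYP-D3(BJ)/def2-SVP in the gas phase, in electronic energy, above the reactant at its lowest located minimum. Its partner is a reaction energy of 8.0 kcal/mol at B3LYP/def2-SVP//B3LYP-D3(BJ)/def2-SVP in the gas phase, in electronic energy, between the reactant and the product, each at its lowest located minimum. At B3LYP-D3(BJ)/def2-SVP, in electronic energy, the D3(BJ) dispersion term lowers the barrier, counted from the reactant at its lowest located minimum, by 2.3 kcal/mol.

Now the basis set changes. The next level is B3LYP/6-31G(d), where the step has a barrier of 29.3 kcal/mol at B3LYP/6-31G(d)//B3LYP-D3(BJ)/def2-SVP in the gas phase, in electronic energy, above the reactant at its lowest located minimum. Beside it stands a reaction energy of 8.1 kcal/mol at B3LYP/6-31G(d)//B3LYP-D3(BJ)/def2-SVP in the gas phase, in electronic energy, between the reactant and the product, each at its lowest located minimum. With B3LYP-D3(BJ)/def2-SVP as the reference, B3LYP/6-31G(d)//B3LYP-D3(BJ)/def2-SVP gives a barrier, counted from the reactant at its lowest located minimum, that is 2.2 kcal/mol higher, in electronic energy in the gas phase.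

The remaining three levels each bring another functional, and each is again a single point on the geometries named above. How high is the saddle point at each of them, and what reaction energy comes with it? The first of the three yields a barrier of 23.4 kcal/mol at PBE0-D3(BJ)/def2-TZVP//B3LYP-D3(BJ)/def2-SVP in the gas phase, in electronic energy, above the reactant at its lowest located minimum. Its partner is a reaction energy of 6.4 kcal/mol at PBE0-D3(BJ)/def2-TZVP//B3LYP-D3(BJ)/def2-SVP in the gas phase, in electronic energy, between the reactant and the product, each at its lowest located minimum. With B3LYP-D3(BJ)/def2-SVP as the reference, PBE0-D3(BJ)/def2-TZVP//B3LYP-D3(BJ)/def2-SVP gives a barrier, counted from the reactant at its lowest located minimum, that is 3.7 kcal/mol lower, in electronic energy in the gas phase.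

The second yields a barrier of 24.2 kcal/mol at ωB97M-V/def2-TZVP//B3LYP-D3(BJ)/def2-SVP in the gas phase, in electronic energy, above the reactant at its lowest located minimum. With it comes a reaction energy of 4.9 kcal/mol at ωB97M-V/def2-TZVP//B3LYP-D3(BJ)/def2-SVP in the gas phase, in electronic energy, between the reactant and the product, each at its lowest located minimum. With B3LYP-D3(BJ)/def2-SVP as the reference, ωB97M-V/def2-TZVP//B3LYP-D3(BJ)/def2-SVP gives a barrier, counted from the reactant at its lowest located minimum, that is 2.9 kcal/mol lower, in electronic energy in the gas phase.

The third yields a barrier of 25.6 kcal/mol at ωB97X-D/6-311+G(d,p)//B3LYP-D3(BJ)/def2-SVP in the gas phase, in electronic energy, above the reactant at its lowest located minimum. With it comes a reaction energy of 5.8 kcal/mol at ωB97X-D/6-311+G(d,p)//B3LYP-D3(BJ)/def2-SVP in the gas phase, in electronic energy, between the reactant and the product, each at its lowest located minimum. With B3LYP-D3(BJ)/def2-SVP as the reference, ωB97X-D/6-311+G(d,p)//B3LYP-D3(BJ)/def2-SVP gives a barrier, counted from the reactant at its lowest located minimum, that is 1.5 kcal/mol lower, in electronic energy in the gas phase.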